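How high is the barrier when cyclohexyl azide adds to this imidazole-bearing alkyne, and how long are the forming bonds at the saddle point?

Good question; begin with the drawn structures: `c1(-c2nc(n(C#Cc3ccccc3)c2-c2ccncc2)[C:5]#[CH:9])ccc(cc1)F.[N+:1](=[N:6]C1CCCCC1)=[N-:3]>>c1(c(-c2ccncc2)n(c(-[c:5]2[cH:9][n:6]([n:1][n:3]2)C2CCCCC2)n1)C#Cc1ccccc1)-c1ccc(cc1)F`. On the left, the substrate carries an imidazole ring with a terminal alkyne on one ring carbon. C5 is the alkyne carbon joined to that ring, and C9 is the alkyne carbon that bears hydrogen. The ring also carries a fluorophenyl group, a pyridyl group and, on a ring nitrogen, a phenylethynyl group. The azide has three nitrogens in a row: N6 bears the cyclohexyl ring, N1 is the central atom, and N3 is the end atom. On the right, C9-N6 and C5-N3 are new bonds. The product holds a new five-membered ring, a triazole.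

As drawn, the step is a cycloaddition of an azide to a terminal alkyne that gives the 1,4-triazole.

Before any number, let us see what someone could reason from this alone. The forecaster was shown the drawings, the bonds that change, the method and what was asked, and no number. The forecaster reasoned that azide and alkyne would both have to bend substantially before much bonding is repaid. It thought that simple azides and unactivated alkynes would usually need heating. The forecaster expected the imidazolyl group to lower the barrier somewhat by conjugating with the alkyne and by a mild electron-withdrawing pull from its imine-type nitrogen. Dispersion contact between the cyclohexyl ring and the substrate should also help in the gas phase.

The forecaster reasoned that the polarisation of the alkyne would set the difference between the two forming bonds. It thought that the imidazole ring would make C9 the more electrophilic end. It expected N6 to carry much of the azide's highest occupied orbital density. The forecaster concluded that C9-N6 should be the shorter bond at the saddle point. It reasoned that C5-N3 should be the longer one partly because C5 would be the substituted, more hindered carbon.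

Now to the calculation. The origin of the energies and coordinates is a neural network potential, OrbMol v2. The potential was trained to match ωB97M-V with def2-TZVPD. Geometries and energies both carry a correction from a small network trained on similar steps at the potential's target DFT level. A word on the energies: barriers are counted from the separate molecules, in gas-phase electronic energy. The calculation returns a -78.5 kcal/mol reaction energy between the separated, relaxed molecules of both sides. The step must clear a barrier that comes to 16.7 kcal/mol. The blind guess of 18.0 kcal/mol for the barrier lies 1.3 kcal/mol over the calculated value. One initial conformer stands behind the barrier.

How far have the bonds changed at the saddle point? One term needs fixing: charges and Wiberg bond orders were computed with GFN2-xTB. The forming bonds show C9-N6 with a bond order of 0.28 in the transition structure and C5-N3 with a bond order of 0.21. Between the alkyne carbons stands C9-C5 with a bond order of 2.54. The azide chain has N6-N1 with a bond order of 1.46 and N1-N3 with a bond order of 2.12.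

Now the lengths of the two forming bonds. The computed structure shows C9-N6 at 2.06 Å in the transition state. The forecast of 2.08 Å for C9-N6 is 0.02 Å longer than the calculated value. At the other pair of atoms stands a C5-N3 distance of 2.26 Å at the saddle. The forecast of 2.20 Å for C5-N3 is 0.06 Å shorter than the calculated value.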